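The bonds to make and break can all be read off this drawing, where the labels mark the reacting atoms: `C[n:4]1[n:6][n:9][c:1](-c2ccccc2-c2ccoc2)[n:5]1>>C[N-:4][N+:5]#[C:1]c1ccccc1-c1ccoc1.[N:6]#[N:9]`. The step drawn here, read from left to right, is a loss of dinitrogen from a 2-substituted tetrazole to a nitrile imine. Two bonds have to break, C1-N9 and N4-N6, and no new pair of atoms has to be joined. The starting tetrazole is a five-membered ring of four nitrogens and one carbon, and N4 is the one ring nitrogen with a substituent, a methyl group. C1, the one ring carbon, carries a benzene ring. The next carbon round that benzene ring carries a furan ring, joined through a furan carbon that is not bonded to the furan oxygen. Breaking C1-N9 and N4-N6 cuts N6 and N9 out of the ring as one unit, and that pair leaves as dinitrogen, `[N:6]#[N:9]`, with N6-N9 drawn as a triple bond. The other product, `C[N-:4][N+:5]#[C:1]c1ccccc1-c1ccoc1`, is an open chain. In it, C1-N5 is drawn as a triple bond, N5 carries the formal plus charge, and N4 beside it carries the formal minus charge. N4 ends with two neighbours, the methyl carbon and N5, and C1 ends with two, N5 and the benzene carbon. As its zero a barrier has the reactant at its lowest located minimum; barriers are told in electronic energy, at B3LYP-D3(BJ)/def2-SVP; nothing was optimised in a solvent model: the gas-phase geometries are kept, and the energy in such a model is computed on them as they are. From the gas phase to a conductor-like polarizable continuum model of toluene this step's barrier goes from 41.3 kcal/mol to 43.3 kcal/mol: a change of +2.0 kcal/mol. Across the 274 steps counted in this class, the median of the shifts is +1.7 kcal/mol, and +0.6 kcal/mol to +2.0 kcal/mol is the span of eight in ten; this step is one of the counted; it lies at the upper edge of that span. Turning to a further step of this class, the barrier in the conductor-like model of toluene is estimated as the one in the gas phase plus 1.7 kcal/mol; the margin on that is 1.1 kcal/mol, the farthest that the span runs from its median; no error of a continuum model is in that margin, only the spread of the shift; at 1.1 kcal/mol the margin is over half of the median's 1.7 kcal/mol: the rule says which way the barrier shifts rather than how far. Worked through for this step, 41.3 kcal/mol plus 1.7 kcal/mol equals 43.0 kcal/mol, beside 43.3 kcal/mol computed in the conductor-like model of toluene; the gap, 0.3 kcal/mol, lies inside the margin; the barrier in the gas phase, left as it is, lies 2.0 kcal/mol from the value computed in the conductor-like model of toluene.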